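Look at the drawing with me, `CC(=O)[C:6](C)=[N+:2]=[N-:7].CN(C)C(=O)[C:9]#[N:1]>>CC(=O)[C@:6]1(C)[N:2]=[N:7][N:1]=[C:9]1C(=O)N(C)C`: you see a methyl group and an acetyl group on C6, and a dimethylamide group on C9. As drawn, from left to right, this step is a 1,3-dipolar cycloaddition of a diazo compound to a nitrile. What are the molecules? On the left stands a diazo ketone, `CC(=O)[C:6](C)=[N+:2]=[N-:7]`, whose diazo group is the chain C6, N2, N7, with a formal plus charge on N2 and a formal minus charge on N7. Its partner is `CN(C)C(=O)[C:9]#[N:1]`, whose cyano group is the triple bond C9-N1. You will notice that a carbonyl carbon stands next to each of C6 and C9. On the right stands one molecule, `CC(=O)[C@:6]1(C)[N:2]=[N:7][N:1]=[C:9]1C(=O)N(C)C`, a neutral ring of five atoms, two carbons and three nitrogens, running C6, N2, N7, N1, C9 and back to C6. Which bonds are new? C6-C9 forms, and N7-N1 forms. Which are gone? None as drawn: C6-N2 drops to a single bond, and C9-N1 drops to a double bond. What has become of the formal charges? The product carries none. And C6? It now has four different neighbours, and the drawing gives it a defined configuration. A reaction energy is the difference between the separate, relaxed molecules of the two sides; the geometries come from B3LYP-D3(BJ)/def2-SVP and stay the same at both levels; the comparison is of electronic energies in the gas phase. At B3LYP/def2-SVP this step's reaction energy is 0.7 kcal/mol; at B3LYP-D3(BJ)/def2-SVP it is -8.1 kcal/mol; that is a shift of -8.8 kcal/mol; so the reaction energy changes sign with the level. Among the 63 steps counted for this class, the shift has a median of -6.5 kcal/mol, eight of ten from -8.5 kcal/mol to -5.0 kcal/mol; this step, one of those counted, lies under that span. Given a further step of the class, the class's rule gives that step's reaction energy at B3LYP-D3(BJ)/def2-SVP as the one at B3LYP/def2-SVP less 6.5 kcal/mol, with a margin of 2.0 kcal/mol (how far that span reaches from its median); the margin tells how well the one level can stand in for the other in this class, not how accurate either is. On this step: 0.7 kcal/mol less 6.5 kcal/mol gives -5.8 kcal/mol, where B3LYP-D3(BJ)/def2-SVP gives -8.1 kcal/mol, a gap of 2.3 kcal/mol, outside the margin.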